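`[H]/[N:2]=[C:1]1/[C:4](N)=[O+:8][C@@H:7](OC)[CH-:5]1`

One bond has to break in this step, and it is C7-O8. No new bond is made between atoms that were apart. The reactant is `[H]/[N:2]=[C:1]1/[C:4](N)=[O+:8][C@@H:7](OC)[CH-:5]1` and the product is `[H]/[N:2]=[C:1]([C:4](N)=[O:8])\[CH:5]=[CH:7]/OC`.

What does the reactant look like as drawn? C1, C4, O8, C7 and C5 make up a ring. O8 carries a formal positive charge and C5 a formal negative one. C7 holds a methoxy group, C4 an amino group, and C1 is the carbon of the imine with N2.

What else changes in the drawing once the ring is open? C7-C5 rises to a double bond. O8 stays attached to C4 as the oxygen of an amide group, and both formal charges are gone. The product is an open chain.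

What is the shape at the saddle point? There the reacting atoms form a ring of five atoms.

How high is the climb to that point? A convention comes before any energy: energies are given in electronic energy at B3LYP-D3(BJ)/def2-SVP in the gas phase, unless something else is named, and a barrier is counted from the minimum at the reactant end of the path. The geometries come from that same level, and for them the calculation gives a 4.6 kcal/mol barrier in electronic energy above the minimum at the reactant end of the path at B3LYP-D3(BJ)/def2-SVP in the gas phase. Across the whole step it gives a -23.6 kcal/mol reaction energy in electronic energy between the minima at the two ends of the path at B3LYP-D3(BJ)/def2-SVP in the gas phase.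

How much does the barrier move when other levels are applied as single points on those geometries? As the calculation has it, on the geometries optimised at B3LYP-D3(BJ)/def2-SVP, the saddle point's and those of the minima on both sides, the barrier in electronic energy above the minimum at the reactant end of the path in the gas phase comes to 4.6 kcal/mol at B3LYP-D3(BJ)/def2-SVP, 5.1 kcal/mol at B3LYP/def2-SVP, 7.7 kcal/mol at M06-2X/def2-TZVP and 6.5 kcal/mol at ωB97M-V/def2-TZVP.

What is the shift for the closest relative by name? In electronic energy in the gas phase, the change from B3LYP-D3(BJ)/def2-SVP to B3LYP/def2-SVP//B3LYP-D3(BJ)/def2-SVP moves the barrier, counted from the minimum at the reactant end of the path, by 0.5 kcal/mol, which counts as about the same. The reaction energy there comes out as a -22.9 kcal/mol reaction energy in electronic energy between the minima at the two ends of the path at B3LYP/def2-SVP//B3LYP-D3(BJ)/def2-SVP in the gas phase.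

What happens at the next level in the row? In electronic energy in the gas phase, the change from B3LYP-D3(BJ)/def2-SVP to M06-2X/def2-TZVP//B3LYP-D3(BJ)/def2-SVP raises the barrier, counted from the minimum at the reactant end of the path, by 3.2 kcal/mol. For the whole step the calculation gives a -21.1 kcal/mol reaction energy in electronic energy between the minima at the two ends of the path at M06-2X/def2-TZVP//B3LYP-D3(BJ)/def2-SVP in the gas phase.

And at the remaining one? In electronic energy in the gas phase, the change from B3LYP-D3(BJ)/def2-SVP to ωB97M-V/def2-TZVP//B3LYP-D3(BJ)/def2-SVP raises the barrier, counted from the minimum at the reactant end of the path, by 1.9 kcal/mol. For the whole step the calculation gives a -20.7 kcal/mol reaction energy in electronic energy between the minima at the two ends of the path at ωB97M-V/def2-TZVP//B3LYP-D3(BJ)/def2-SVP in the gas phase.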